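The bonds to be made and broken are read from the reaction as drawn: `[CH2:4]=[N+:3]=[N-:6].CC(=O)c1ccc([C:2]#[CH:7])cc1>>CC(=O)c1ccc([C:2]2=[CH:7][CH2:4][N:3]=[N:6]2)cc1`. As drawn, from left to right, this step is a 1,3-dipolar cycloaddition of a diazo compound to an alkyne. Two bonds form, C4-C7 and N6-C2, and no pair of atoms bonded on the left side stands apart on the right. The left side holds two molecules. One is diazomethane, a chain of three atoms in which the methylene carbon C4 is doubly bonded to N3, with N3 carrying a formal positive charge and the terminal N6 a formal negative charge. The other is a terminal alkyne: C2 and C7 share a triple bond, C7 bears a hydrogen, and C2 bears a benzene ring with an acetyl group in the para position. The right side holds one molecule, whose ring of five atoms runs C2, C7, C4, N3, N6 and carries no formal charge. The new bond C4-C7 joins the carbon end of the chain to the hydrogen-bearing alkyne carbon. The new bond N6-C2 joins the terminal nitrogen to the aryl-bearing alkyne carbon. C4-N3 drops to a single bond. C7-C2 stands as a double bond on the product side. The class is one in which two molecules become one; each reaction energy is the difference between the separate, relaxed molecules of the two sides: what the product side has, less what the reactant side has; everything here is at B3LYP-D3(BJ)/def2-SVP in the gas phase, the geometries and harmonic frequencies too. The electronic reaction energy of this step, -56.3 kcal/mol, becomes -50.9 kcal/mol with zero-point energy: the correction amounts to +5.4 kcal/mol. Joining two molecules into one turns part of their free motion into vibrations; each vibration holds zero-point energy even at absolute zero, and the product side carries more of that energy. For the 22,029 computed steps of whatever class in which two molecules become one, the largest with 28 non-hydrogen atoms, around a median of +4.5 kcal/mol, four in five of the corrections lie from +3.4 kcal/mol to +5.6 kcal/mol; so a step of no known class is estimated by its electronic reaction energy plus 4.5 kcal/mol, with 1.1 kcal/mol as the margin. That count is mostly of cycloadditions, though, and a whole class of any kind can lie outside its margin. Among 479 counted steps of this class the median correction is +4.5 kcal/mol; +3.7 kcal/mol to +5.4 kcal/mol holds four in five; the step told here stands at the upper end of that range. On a further step of the class the estimate of the reaction energy with zero-point energy is its electronic reaction energy plus 4.5 kcal/mol, give or take 0.9 kcal/mol, as far as that range reaches from the median; such a margin covers the correction alone and says nothing of how accurate either reaction energy is. For this step the count of molecules alone leads to -51.8 kcal/mol, the calculation to -50.9 kcal/mol: a gap of 0.9 kcal/mol, inside the count's margin of 1.1 kcal/mol. The class's rule, worked likewise: -56.3 kcal/mol plus 4.5 kcal/mol gives -51.8 kcal/mol, 0.9 kcal/mol from the computed -50.9 kcal/mol, inside the class's margin of 0.9 kcal/mol; on this step neither rule is the closer.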